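One bond has to be made and one broken in `Fc1ccccc1/[CH:3]=[CH:6]\[CH2:5][O:8][CH:2]=[CH2:7]>>Fc1ccccc1[C@H:3]([CH2:7][CH:2]=[O:8])[CH:6]=[CH2:5]`: C7-C3 forms and O8-C5 breaks.

What does the reactant hold? Written plainly, `C=COC/C=C\c1ccccc1F` is an ether. O8 carries a vinyl group, made up of C2 and C7, on one side and the methylene carbon C5 on the other. C5 is joined to C6, C6 is double-bonded to C3, and C3 bears the fluorophenyl ring. Read from end to end, the chain runs C7, C2, O8, C5, C6, C3: six atoms with a carbon-carbon double bond at each end. The two end atoms of that chain, C7 and C3, are the pair that becomes joined.

What does the product hold? In `[CH2:5]=[CH:6][C@@H:3]([CH2:7][CH:2]=[O:8])c1ccccc1F` the ether is gone. O8 is the oxygen of an aldehyde group on C2, and C7 is a methylene group between C2 and C3. C3 carries a hydrogen, the fluorophenyl ring, C7 and C6, and it is a stereocentre as drawn. C6 and C5 make up a vinyl group on C3.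

Which other bonds change? C2-O8 rises to a double bond, and C5-C6 rises to a double bond. C7-C2 drops to a single bond, and C6-C3 drops to a single bond. The chain atoms have two double bonds among them on each side of the arrow. The fluorophenyl ring keeps all its bonds, and the fluorine stays on it.

What shape does the saddle point take? At the transition state the reacting atoms form a ring of six atoms, and the shape of that ring is a boat.

How high does this saddle point stand?

No structure was relaxed in a solvent: each number there rests on single points at the gas-phase geometries and is set against the gas phase; energies are electronic, at B3LYP-D3(BJ)/def2-SVP, the barrier counted from the minimum at the reactant end of the path; 0.5 kcal/mol or less counts as about the same. In the calculation the rearrangement has a barrier of 32.2 kcal/mol in the gas phase.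

The conductor-like model lowers the barrier by 1.1 kcal/mol in acetonitrile and lowers it by 0.5 kcal/mol in toluene: the second counts as about the same as in the gas phase. SMD lowers the barrier by 0.6 kcal/mol in acetonitrile and lowers it by 0.4 kcal/mol in toluene: the second counts as about the same as in the gas phase. Which of the two continuum models is used, the conductor-like one or SMD, moves the barrier by no more than 0.5 kcal/mol for either solvent.

The charges are IAO charges. The labelled atoms as drawn are the five carbons C3, C6, C5, C2 and C7 and the oxygen O8, and at them C7-C3 forms, O8-C5 breaks, C2-O8 and C5-C6 each rise to a double bond, and C7-C2 and C6-C3 each drop to a single bond. The labelled atoms bear 0.17 e more charge, whatever its sign, at the transition state than at the reactant end of the path. Of every 100 steps computed alike whose labelled atoms bear over 0.10 e more charge, signs aside, at the transition state, acetonitrile in the conductor-like model lowers the barrier in 73, leaves it about the same in 20 and raises it in 7: this step is one of the 73 with the lower barrier; in SMD acetonitrile lowers this step's barrier.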